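`CC/[CH:3]=[N+:4](/C)[O-:5].COCC[C:7]#[CH:8]`

What changes in this ring-forming reaction when the methoxymethyl group on the alkyne partner is replaced by a methoxycarbonyloxy group?

Let us begin with what stays the same. Both reactions share one partner, `CC/[CH:3]=[N+:4](/C)[O-:5]`, whose reacting ends are C3 and O5. Both also use a terminal alkyne, with C8 at the open end and C7 as the inner carbon. In each reaction two bonds form, C3-C8 and O5-C7, while C3-N4 drops to a single bond and C7-C8 drops from a triple to a double bond. The new ring holds five atoms.

Now draw the two side by side. The methoxymethyl member is `CC/[CH:3]=[N+:4](/C)[O-:5].COCC[C:7]#[CH:8]>>CC[C@H:3]1[N:4](C)[O:5][C:7](CCOC)=[CH:8]1`, and the methoxycarbonyloxy member is `CC/[CH:3]=[N+:4](/C)[O-:5].COC(=O)OC[C:7]#[CH:8]>>CC[C@H:3]1[N:4](C)[O:5][C:7](COC(=O)OC)=[CH:8]1`. Only the alkyne partner differs. C7 takes a new bond. The methylene carbon next to it takes none, and the varied group is attached to that methylene. The change therefore sits on no reacting atom. Does a group placed there touch the barrier at all? And what, if anything, differs at the reacting atoms?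

Before any energy, here is the convention: unless something else is named, an energy here is an electronic energy at ωB97M-V/def2-TZVP on geometries from B3LYP-D3(BJ)/def2-SVP in the gas phase and a barrier is counted from the separated molecules. In the calculation, from the methoxymethyl member to the methoxycarbonyloxy member the barrier in electronic energy above the separated molecules at ωB97M-V/def2-TZVP//B3LYP-D3(BJ)/def2-SVP in the gas phase goes down by 5.0 kcal/mol, from 15.4 kcal/mol to 10.4 kcal/mol.

Next, look at each member's transition state. For what follows, the bond orders are of Wiberg's kind, in the IAO basis and the charges are IAO charges, at B3LYP-D3(BJ)/def2-SVP. As for its position on the path, the transition state is early in both members.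

Of the reacting atoms, C7 carries the methylene with the varied group. The bond to ask about is O5-C7, and then C3-C8. How far has each one come, and what charges sit at their ends? Here, the two members are about the same in the share of its change in bond order that C3-C8 has made, the share of its change in bond order that O5-C7 has made, the charge on C3, the charge on O5 and the charge on C7, all at the transition state.

What about the alkyne's open end? On that atom, the charge on C8 at the transition state of the methoxymethyl member, -0.30 e, is more negative than that at the transition state of the methoxycarbonyloxy member, -0.26 e.

Where does the step end? For the finished ring, the reaction energy in electronic energy between the separate, relaxed molecules of the two sides at ωB97M-V/def2-TZVP//B3LYP-D3(BJ)/def2-SVP in the gas phase for the methoxycarbonyloxy member, -52.4 kcal/mol, is lower than that for the methoxymethyl member, -49.8 kcal/mol.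

The geometry optimisation has barriers of its own, and the barrier in electronic energy above the separated molecules at B3LYP-D3(BJ)/def2-SVP in the gas phase for the methoxymethyl member, 10.3 kcal/mol, is higher than that for the methoxycarbonyloxy member, 5.5 kcal/mol.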